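The methyl member: `COC(=O)[C:3](Cl)=[CH2:9].C[C:2](=[O:1])[O:4][OH:5]>>COC(=O)[C@:3]1(Cl)[CH2:9][O:5]1.C[C:2]([OH:1])=[O:4]`. The trifluoromethyl member: `COC(=O)[C:3](Cl)=[CH2:9].FC(F)(F)[C:2](=[O:1])[O:4][OH:5]>>COC(=O)[C@@:3]1(Cl)[CH2:9][O:5]1.FC(F)(F)[C:2]([OH:1])=[O:4]`.

Taken from left to right as drawn, the one reaction is an epoxidation of an alkene by a peracid (the Prilezhaev reaction) and so is the other.

In both the methyl member and the trifluoromethyl member, the left-hand side holds the same alkene, with a chlorine and the ester group on C3 and a methylene end at C9. Beside it stands a peracid. C2 carries a double-bonded O1 and a single-bonded O4, O4 is joined to O5, and O5 carries H5. The right-hand side of each reaction holds two molecules, an epoxide and a carboxylic acid. An epoxide has a three-membered ring. Here that ring is made of C3, C9 and O5.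

The bond changes are the same in both reactions. C9-O5, C3-O5 and H5-O1 are new on the right-hand side, while O5-H5 and O5-O4 are gone. C9-C3 drops to a single bond, O4-C2 rises to a double bond, and C2-O1 drops to a single bond. So O5 belongs to the epoxide, and the acid has O1, O4 and H5.

The one group that is changed stands on C2: a methyl group in the methyl member, a trifluoromethyl group in the trifluoromethyl member. On the left-hand side it sits on C2 of the peracid, an atom whose bonds change, and that atom is joined through O4 to O5. On the right-hand side it sits on C2 of the acid, and the epoxide carries neither group.

For both members the reaction energy is taken between the separate, relaxed molecules of the two sides, right-hand side less left-hand side; only the kind of energy changes; level and medium stay B3LYP-D3(BJ)/def2-SVP and the gas phase; reactants and products keep the structures optimised at B3LYP-D3(BJ)/def2-SVP, where their harmonic frequencies are computed as well; lower means more negative or less positive, and a lower member is named only where the two differ by more than 1.0 kcal/mol; in the zero-point-corrected energy each molecule's electronic energy is raised by the zero-point energy of its harmonic vibrations.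

The reaction energies in electronic energy are -44.3 kcal/mol (the methyl member) and -47.9 kcal/mol (the trifluoromethyl member): the trifluoromethyl member is lower in reaction energy by 3.6 kcal/mol.

In the zero-point-corrected energy, -43.3 kcal/mol is computed as the reaction energy of the methyl member, -46.7 kcal/mol as that of the trifluoromethyl member, so that the trifluoromethyl member lies 3.4 kcal/mol lower.

The trifluoromethyl member's reaction energy less the methyl member's equals the energy of an exchange on paper, in which the trifluoromethyl member's reaction runs forwards and the methyl member's backwards.

The step from electronic energy to the zero-point-corrected energy changes the reaction energy of the methyl member by +1.0 kcal/mol and that of the trifluoromethyl member by +1.2 kcal/mol: the difference goes from -3.6 kcal/mol to -3.4 kcal/mol, a change of 0.2 kcal/mol.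

For this class the count runs over 570 pairs, which draw on 412 reactions: the median sizes are 1.5 kcal/mol for the shift of a reaction energy and 0.1 kcal/mol for the change of a difference; in eight pairs out of ten the change stays at 0.2 kcal/mol or less; a lower member is named in electronic energy in 314 pairs; in the zero-point-corrected energy that member stays lower in 288, gives way in none, and the call is too close in 26; that count includes this pair.

On a further pair from this class, take the difference as it stands in electronic energy and use that value in the zero-point-corrected energy: eight pairs out of ten stay within 0.2 kcal/mol; in 288 of the 314 ranked pairs the lower member stays the same; for a single reaction energy the median shift is 1.5 kcal/mol, two times the difference's 0.1 kcal/mol or more; the accuracy of the harmonic treatment is not what these counts test.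

Carried over unchanged, this pair's difference would be off by 0.2 kcal/mol, within the 0.2 kcal/mol allowed; and the trifluoromethyl member keeps the lower reaction energy from electronic energy to the zero-point-corrected energy.

How often such an estimate holds was counted on some computed cases of the class; for further cases it may hold less often.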